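The first thing on the page is the drawing: `FC[C:9]#[CH:5].Cl[B:3](Cl)[Cl:2]>>FC/[C:9](=[CH:5]/[B:3](Cl)Cl)[Cl:2]`. The forecaster thought at once that boron would lead the attack on the triple bond. As drawn, from left to right, this step is a haloboration of an alkyne, boron and the halogen adding to one side over four centres. Partner A is `[CH:5]#[C:9]CF`, which bears C5 and C9, and partner B is `Cl[B:3](Cl)[Cl:2]`, which bears Cl2 and B3. What can be read off the structures alone? C5 carries the hydrogen and C9 carries the fluoromethyl group. C5-B3 forms, C9-Cl2 forms, and B3-Cl2 breaks. The link between C5 and C9 is triple on the left and double on the right.

What would the climb have to pay for? The forecaster reasoned that the fluoromethyl group would make the triple bond less nucleophilic. Loosening the strongly bound chlorine on boron should cost energy as well. From these two costs the forecaster inferred a barrier above the weak complex of the two partners. The forecaster expected C5-B3 to be close to its final value at the transition state. The forecaster pictured B3-Cl2 as stretched past its normal value but unbroken. One new bond should be largely made, and the other should still be far from complete. The forecaster concluded that the transition state would be central.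

All of that is still reasoning from a drawing, and each item now needs its number. Before any height can be stated, its terms have to be fixed. Energies are given in electronic energy at ωB97M-V/def2-TZVP//B3LYP-D3(BJ)/def2-SVP in the gas phase, unless something else is named, and a barrier is counted from the complex of the two partners.

Which pair of orbitals can begin the bonding? Partner A offers the HOMO of partner A at -7.8 eV at B3LYP-D3(BJ)/def2-SVP, and partner B offers the LUMO of partner B at -1.5 eV at B3LYP-D3(BJ)/def2-SVP. For the reverse pairing, partner B has the HOMO of partner B at -8.6 eV at B3LYP-D3(BJ)/def2-SVP and partner A has the LUMO of partner A at 0.1 eV at B3LYP-D3(BJ)/def2-SVP. The gap from the HOMO of partner A to the LUMO of partner B at B3LYP-D3(BJ)/def2-SVP, 6.3 eV, is smaller than the gap from the HOMO of partner B to the LUMO of partner A at B3LYP-D3(BJ)/def2-SVP, 8.7 eV.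

What does it take to bring the two molecules into the shape of the saddle point? The electronic distortion energy of partner B at B3LYP-D3(BJ)/def2-SVP in the gas phase, 28.8 kcal/mol, is larger than that of partner A, 14.3 kcal/mol. Set against those costs is an electronic interaction energy of -29.2 kcal/mol between the two distorted partners at the transition state at B3LYP-D3(BJ)/def2-SVP in the gas phase. The 14.3 kcal/mol of electronic energy to distort partner A, the 28.8 kcal/mol of electronic energy to distort partner B and the electronic interaction energy of -29.2 kcal/mol between them add up to the barrier of 13.9 kcal/mol in electronic energy above the separated molecules at B3LYP-D3(BJ)/def2-SVP in the gas phase.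

That sum starts from the separated molecules, and the question asked at the outset starts from the complex. From there the climb comes out as a 21.6 kcal/mol barrier in electronic energy above the complex of the two partners at ωB97M-V/def2-TZVP//B3LYP-D3(BJ)/def2-SVP in the gas phase. The blind forecast of 20.0 kcal/mol for the barrier in electronic energy above the complex of the two partners at ωB97M-V/def2-TZVP//B3LYP-D3(BJ)/def2-SVP in the gas phase lies 1.6 kcal/mol under the calculated value and counts as a hit. Beyond the saddle point comes a reaction energy of -18.3 kcal/mol in electronic energy between the minima at the two ends of the path at ωB97M-V/def2-TZVP//B3LYP-D3(BJ)/def2-SVP in the gas phase.

Now the geometry, one bond at a time, and each length needs a yardstick. For the new bond to boron, the path closes with a C5-B3 distance of 1.54 Å at the product end of the path, and the optimised saddle point has a C5-B3 distance of 1.70 Å at the transition state. The forecast of 1.80 Å for C5-B3 is 0.10 Å longer than the calculated value and counts as a hit.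

The bond that breaks has its yardstick at the other end of the path. There the structure has a B3-Cl2 distance of 1.75 Å at the reactant end of the path, and the saddle point has a B3-Cl2 distance of 1.94 Å at the transition state. The forecast of 2.05 Å for B3-Cl2 is 0.11 Å longer than the calculated value and counts as a hit.

That leaves the bond to C9. The saddle point has a C9-Cl2 distance of 2.47 Å, and the path closes with a C9-Cl2 distance of 1.74 Å at the product end of the path.

Lengths alone cannot say how far each bond has come, and a sceptic wants a common measure. The charges are IAO charges and the bond orders are of Wiberg's kind, in the IAO basis, at B3LYP-D3(BJ)/def2-SVP. The saddle point carries a C5-B3 bond order of 0.65 at the transition state, a C9-Cl2 bond order of 0.21 and a B3-Cl2 bond order of 0.79. The link between the two carbons stands at a C5-C9 bond order of 2.20.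

Does the migrating chlorine take charge with it? The path opens with a charge of -0.04 e on Cl2 at the reactant end of the path, and the saddle point has a charge of -0.17 e on Cl2 at the transition state. Boron opens with a charge of 0.10 e on B3 at the reactant end of the path and stands at a charge of 0.11 e on B3 at the transition state.

What do those bond orders amount to as progress? C5-B3 has made 60% of its change in bond order. C9-Cl2 has made 20% of its change in bond order. B3-Cl2 has made 35% of its change in bond order. At the transition state, C9-Cl2 is less advanced than C5-B3, and at the transition state, C5-B3 is further along than B3-Cl2. On average the three forming and breaking bonds stand at 38% of their change in bond order at the transition state, with a synchronicity of 0.71 at the transition state.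

One more thing has to be known: does anything along the way divide the path? Along the path the bonds change in one stage, and along the path C9-Cl2 and B3-Cl2 change together.

So where on the path does the saddle point stand? The blind forecast that the transition state would be central does not hold: the saddle point is early.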